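Notes to self on `Br[c:4]1[cH:6][cH:5]o[cH:7]1.COC(=O)[C:1](F)=[CH2:3]>>COC(=O)[C@:1]1(F)[C@H:7]2O[C@H:5]([CH:6]=[C:4]2Br)[CH2:3]1`. Start with what sits where. In `Br[c:4]1[cH:6][cH:5]o[cH:7]1` the five-membered ring holds one oxygen and four carbons; C5 and C7 are the two carbons next to that oxygen, and each bears a hydrogen. C4 bears the bromine and is bonded to C7, so the bromine stands one atom away from one of the two reacting ends. C6 bears only hydrogen and links C4 to C5. In `COC(=O)[C:1](F)=[CH2:3]` the alkene carbon C1 bears both the fluorine and the methyl ester group, while C3 is a plain methylene end.

Now the bonds, read off the product `COC(=O)[C@:1]1(F)[C@H:7]2O[C@H:5]([CH:6]=[C:4]2Br)[CH2:3]1`. C5-C3 forms and C7-C1 forms, which makes two new bonds. So the carbon with fluorine and ester is joined to the ring carbon beside the bromine-bearing C4, and the methylene end is joined to C5. C5-C6 drops to a single bond, C4-C7 drops to a single bond, C3-C1 drops to a single bond, and C6-C4 rises to a double bond. The oxygen ends up as a bridge between C5 and C7, and C1 becomes a carbon with four different neighbours.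

At the saddle point the reacting atoms form a ring of six atoms, the arrangement is endo, and the ester carbonyl group is s-cis to the reacting C3-C1 double bond. The saddle point and the minima on both sides were optimised at B3LYP-D3(BJ)/def2-SVP; every other level below is a single point on those geometries.

Questions to keep open. How high is the barrier at the geometry's own level? How far does the number differ at each other level? What does the reaction energy come to at each?

Convention before any energy: barriers are counted from the separated molecules; unless something else is named they are given in electronic energy, in the gas phase, at B3LYP-D3(BJ)/def2-SVP. For the geometry's own level the calculation gives a barrier in electronic energy above the separated molecules at B3LYP-D3(BJ)/def2-SVP in the gas phase that comes to 15.5 kcal/mol. Beside it stands a reaction energy in electronic energy between the separate, relaxed molecules of the two sides at B3LYP-D3(BJ)/def2-SVP in the gas phase that comes to -12.1 kcal/mol.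

Next, the level that carries the same names apart from the correction term. Here I note a barrier in electronic energy above the separated molecules at B3LYP/def2-SVP//B3LYP-D3(BJ)/def2-SVP in the gas phase that comes to 25.2 kcal/mol. As a shift, going from B3LYP-D3(BJ)/def2-SVP to B3LYP/def2-SVP//B3LYP-D3(BJ)/def2-SVP, in electronic energy in the gas phase, raises the barrier, counted from the separated molecules, by 9.7 kcal/mol. The two sides are separated by a reaction energy in electronic energy between the separate, relaxed molecules of the two sides at B3LYP/def2-SVP//B3LYP-D3(BJ)/def2-SVP in the gas phase that comes to -2.5 kcal/mol.

Then the other basis set. The single points yield a barrier in electronic energy above the separated molecules at B3LYP-D3(BJ)/6-31G(d)//B3LYP-D3(BJ)/def2-SVP in the gas phase that comes to 14.8 kcal/mol. Against the home level, going from B3LYP-D3(BJ)/def2-SVP to B3LYP-D3(BJ)/6-31G(d)//B3LYP-D3(BJ)/def2-SVP, in electronic energy in the gas phase, moves the barrier, counted from the separated molecules, by 0.7 kcal/mol, which counts as about the same. The matching entry for the two sides is a reaction energy in electronic energy between the separate, relaxed molecules of the two sides at B3LYP-D3(BJ)/6-31G(d)//B3LYP-D3(BJ)/def2-SVP in the gas phase that comes to -14.1 kcal/mol.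

Two names remain. One of them has a barrier in electronic energy above the separated molecules at PBE0-D3(BJ)/def2-SVP//B3LYP-D3(BJ)/def2-SVP in the gas phase that comes to 12.4 kcal/mol. In terms of the shift, going from B3LYP-D3(BJ)/def2-SVP to PBE0-D3(BJ)/def2-SVP//B3LYP-D3(BJ)/def2-SVP, in electronic energy in the gas phase, lowers the barrier, counted from the separated molecules, by 3.1 kcal/mol. With it comes a reaction energy in electronic energy between the separate, relaxed molecules of the two sides at PBE0-D3(BJ)/def2-SVP//B3LYP-D3(BJ)/def2-SVP in the gas phase that comes to -20.2 kcal/mol.

For the final name, going from B3LYP-D3(BJ)/def2-SVP to ωB97X-D/def2-SVP//B3LYP-D3(BJ)/def2-SVP, in electronic energy in the gas phase, raises the barrier, counted from the separated molecules, by 3.0 kcal/mol. The number itself is a barrier in electronic energy above the separated molecules at ωB97X-D/def2-SVP//B3LYP-D3(BJ)/def2-SVP in the gas phase that comes to 18.5 kcal/mol. Its companion is a reaction energy in electronic energy between the separate, relaxed molecules of the two sides at ωB97X-D/def2-SVP//B3LYP-D3(BJ)/def2-SVP in the gas phase that comes to -16.9 kcal/mol.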